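Here is the reaction as drawn, `CC/[CH:3]=[CH:8]/COC/[CH:4]=[CH:7]/[CH:9]=[CH2:6]>>CC[C@H:3]1[CH2:6][CH:9]=[CH:7][C@H:4]2COC[C@@H:8]21`, and you start with the groups on the labelled carbons. What sits on C3? An ethyl group, beside its hydrogen and its double bond to C8. What sits on C8? A methylene group, and that methylene is joined to an oxygen, which is joined to a second methylene, which reaches C4. So C8 and C4 are linked by a chain of three atoms, two carbons and one oxygen, and both reaction partners belong to one molecule. C4 is one end of a diene: C4 is double-bonded to C7, C7 is singly bonded to C9, and C9 is double-bonded to C6, a methylene end that carries no substituent.

Now, which bonds must change to reach the product? Walk around its carbon ring from C3: C3 is bonded to C6, C6 to C9, C9 to C7, C7 to C4, C4 to C8, and C8 back to C3. C6-C3 forms between the methylene end of the diene and the carbon with the ethyl group. C4-C8 forms between the other end of the diene and the carbon that carries the chain. C9-C7 rises to a double bond. C6-C9 drops to a single bond, C7-C4 drops to a single bond, and C3-C8 drops to a single bond. What becomes of the chain? It ends up in a second ring, so the product has two fused rings: a six-membered carbocycle with one double bond and the ethyl group, and a five-membered ring with the oxygen. Does any atom leave? None does, and every hydrogen stays on its carbon.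

How high is the barrier to all of this? Energies are electronic, at B3LYP-D3(BJ)/def2-SVP; the barrier is counted from the minimum at the reactant end of the path; each number in a solvent rests on single points at the gas-phase geometries and is set against the gas phase; 0.5 kcal/mol or less counts as about the same. In the calculation, this ring closure has a barrier of 19.8 kcal/mol in the gas phase. With the conductor-like model, acetonitrile raises the barrier by 0.2 kcal/mol; toluene raises it by 0.1 kcal/mol: both count as about the same as in the gas phase. With SMD, acetonitrile raises the barrier by 0.2 kcal/mol; toluene raises it by 0.2 kcal/mol: both count as about the same as in the gas phase. The conductor-like model and SMD lie within 0.5 kcal/mol of each other in the barrier, for each solvent. By charge is meant the IAO charge. The labelled atoms are C3 and C8 of the isolated double bond and C4, C7, C9 and C6 of the diene; at them C6-C3 forms, C4-C8 forms, C9-C7 rises to a double bond, C6-C9 drops to a single bond, C7-C4 drops to a single bond, and C3-C8 drops to a single bond. At the transition state the labelled atoms bear about as much charge, signs aside, as at the reactant end of the path. Take 100 steps computed alike whose labelled atoms bear about as much charge, signs aside, at the transition state: acetonitrile in the conductor-like model lowers the barrier in 48 of them, leaves it about the same in 35 and raises it in 17; this step is among the 35 with about the same barrier; in SMD acetonitrile leaves this step's barrier about the same.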